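What changes, atom by atom, in this step: `C/[N:6]=[C:5](\C)[O:9][c:1]1ccccc1>>C[N:6]([C:5](C)=[O:9])[c:1]1ccccc1`?

Begin with what sits on the reacting atoms. C1 is a carbon of a benzene ring, and the oxygen O9 joins it to C5. C5 bears a methyl group and is doubly bonded to N6, which bears a methyl group of its own. The step drawn here, read from left to right, is a Chapman rearrangement. The molecule on the left, `C/[N:6]=[C:5](\C)[O:9][c:1]1ccccc1`, is an imidate: the chain O9, C5, N6 has three atoms, with the ring on its oxygen end. The molecule on the right, `C[C:5](=[O:9])[N:6](C)[c:1]1ccccc1`, is an amide, and both drawings carry the same atoms and no formal charge. Now follow the ring. C1 passes from O9 to N6: the C1-O9 bond breaks and the C1-N6 bond forms. Inside the chain, the C5-N6 bond drops to a single bond and the O9-C5 bond rises to a double bond. N6 now has three carbon neighbours: C1, C5 and its methyl carbon. O9 is a carbonyl oxygen with C5 as its sole partner.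

Barriers are heights above the reactant at its lowest located minimum; one level serves throughout, B3LYP-D3(BJ)/def2-SVP, and the energies are electronic; every structure stays as optimised in the gas phase; a solvent model changes the energy alone. For this step the calculation gives a barrier of 40.8 kcal/mol in the gas phase and of 39.5 kcal/mol in a conductor-like polarizable continuum model of toluene, a shift of -1.3 kcal/mol with the change of medium. Across the 151 steps counted in this class, the barrier shifts by a median of -1.1 kcal/mol, in eight of ten steps by -1.9 kcal/mol to -0.6 kcal/mol; this step belongs to those counted and lies within that span. For a further step that belongs to this class, the barrier in the gas phase less 1.1 kcal/mol serves as the estimate of the one in the conductor-like model of toluene, in most cases within 0.8 kcal/mol, the farthest that the span runs from its median; the margin speaks of the shift alone and leaves open whether the continuum model is right; the margin of this class is larger than half of its median shift (0.8 kcal/mol against 1.1 kcal/mol): in eight of ten counted steps the barrier shifts the same way, by -1.9 kcal/mol at one end and -0.6 kcal/mol at the other. Worked through for this step, 40.8 kcal/mol less 1.1 kcal/mol equals 39.7 kcal/mol; the barrier computed in the conductor-like model of toluene is 39.5 kcal/mol, so that 0.2 kcal/mol lies between the two, inside the margin; had nothing been taken off, 1.3 kcal/mol would lie between the two.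

How often such an estimate holds was counted on some computed cases of the class; for further cases it may hold less often.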